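The bonds to make and break stand in this drawing: `C[N:4]1CCc2cc(OCCC3CCCCC3)ccc2C1.C[CH2:7][Br:9]>>C[N@+:4]1([CH2:7]C)CCc2cc(OCCC3CCCCC3)ccc2C1.[Br-:9]`. N4-C7 forms and C7-Br9 breaks. In the product N4 carries four carbon groups and a positive formal charge, and Br9 is a bromide ion. Read left to right, it is a displacement of halide from an alkyl halide by a tertiary amine. OrbMol v2, a neural network potential, gave the structures and energies.

Anyone planning this step asks for one number, the barrier, yet one saddle point can carry several correct figures. How high is it? Which kind of energy goes into the figure, and what serves as its zero?

For what comes next, the scale is gas-phase electronic energy, and a barrier counts from the separated molecules, where nothing else is named.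

The calculation puts the bare figure at a barrier of 21.8 kcal/mol above the separated molecules, in electronic energy. Only one starting conformer was followed. The next kind of energy on the bench chemist's list is free energy. Going from electronic energy to free energy (Grimme, 1 atm) raises the barrier, counted from the separated molecules, by 14.3 kcal/mol. The same saddle point then stands at a barrier of 36.1 kcal/mol above the separated molecules, in free energy (Grimme, 1 atm).

What about the standard state? The standard state is the agreed concentration at which each dissolved species is counted when a free energy is quoted. Going from electronic energy to free energy (Grimme, 1 M) raises the barrier, counted from the separated molecules, by 12.4 kcal/mol. On that concentration scale the step shows a barrier of 34.2 kcal/mol above the separated molecules, in free energy (Grimme, 1 M).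

That leaves the zero. The substrate and the bromoethane can be taken as two molecules apart, or as a pair that have met, and the pair gives a second zero. The two zeros stand apart in this way: counted from the complex of the two partners the barrier in electronic energy is 8.2 kcal/mol higher than counted from the separated molecules. Returning to the bare figure, the pair gives a barrier of 30.0 kcal/mol above the complex of the two partners, in electronic energy. Its counterpart is a barrier of 31.3 kcal/mol above the complex of the two partners, in free energy (Grimme, 1 atm). The potential copies ωB97M-V/def2-TZVPD.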